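On the reactant side of `CO[C@@H:1]([CH:5]=[CH2:9])[C@@H:4](C(F)(F)F)[CH:8]=[CH2:2]>>CO/[CH:1]=[CH:5]\[CH2:9][CH2:2]/[CH:8]=[CH:4]/C(F)(F)F`, a methoxy group sits on C1 and a trifluoromethyl group on C4, the two carbons joined by the bond C1-C4. Each of these carbons also bears a vinyl arm: C5 and C9 on C1, C8 and C2 on C4. Read along the chain, the carbons run C9, C5, C1, C4, C8, C2, with a double bond at each end and a methylene carbon, C9 or C2, at each terminus. Comparing the two sides of the reaction, C9-C2 forms between those termini and C1-C4 breaks. C5-C1 rises to a double bond and C4-C8 rises to a double bond, while C9-C5 drops to a single bond and C8-C2 drops to a single bond. The methoxy group now stands on one alkene carbon and the trifluoromethyl group on another, at opposite ends of the new chain.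

As drawn, from left to right, this step is a Cope rearrangement.

The saddle point of this step and the minima on both sides were optimised at B3LYP-D3(BJ)/def2-SVP, and every other level in this account is a single point on those structures. At the saddle point the reacting atoms form a ring of six atoms, in a boat shape. How high does that saddle point stand above the reactant? How far does the number differ from one level to another on the same structures, and what does the dispersion term contribute? Here the level is B3LYP-D3(BJ)/def2-SVP in the gas phase, energies are told in electronic energy and a barrier is measured from the reactant at its lowest located minimum, save where something else is named.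

The shifts come ahead of the barriers. The first single point leaves the dispersion term out. At B3LYP-D3(BJ)/def2-SVP, in electronic energy, the D3(BJ) dispersion term lowers the barrier, counted from the reactant at its lowest located minimum, by 2.0 kcal/mol. The second keeps the dispersion term and changes the basis set. Going from B3LYP-D3(BJ)/def2-SVP to B3LYP-D3(BJ)/6-31G(d)//B3LYP-D3(BJ)/def2-SVP, in electronic energy in the gas phase, moves the barrier, counted from the reactant at its lowest located minimum, by 0.4 kcal/mol: the two values count as about the same. The third changes both functional and basis set. Going from B3LYP-D3(BJ)/def2-SVP to PBE0-D3(BJ)/def2-TZVP//B3LYP-D3(BJ)/def2-SVP, in electronic energy in the gas phase, raises the barrier, counted from the reactant at its lowest located minimum, by 2.2 kcal/mol. The fourth brings a third functional and another basis set. Going from B3LYP-D3(BJ)/def2-SVP to ωB97X-D/6-311+G(d,p)//B3LYP-D3(BJ)/def2-SVP, in electronic energy in the gas phase, raises the barrier, counted from the reactant at its lowest located minimum, by 8.0 kcal/mol.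

Now the barriers themselves, in the same order. The level of the geometry yields a barrier that comes to 32.4 kcal/mol above the reactant at its lowest located minimum, in electronic energy at B3LYP-D3(BJ)/def2-SVP in the gas phase. The first single point carries a barrier that comes to 34.4 kcal/mol above the reactant at its lowest located minimum, in electronic energy at B3LYP/def2-SVP//B3LYP-D3(BJ)/def2-SVP in the gas phase. The second has a barrier that comes to 32.8 kcal/mol above the reactant at its lowest located minimum, in electronic energy at B3LYP-D3(BJ)/6-31G(d)//B3LYP-D3(BJ)/def2-SVP in the gas phase. Next in line stands a barrier that comes to 34.6 kcal/mol above the reactant at its lowest located minimum, in electronic energy at PBE0-D3(BJ)/def2-TZVP//B3LYP-D3(BJ)/def2-SVP in the gas phase. The fourth single point carries a barrier that comes to 40.4 kcal/mol above the reactant at its lowest located minimum, in electronic energy at ωB97X-D/6-311+G(d,p)//B3LYP-D3(BJ)/def2-SVP in the gas phase.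

And the other end of the path: where does the product lie at each of these levels? The level of the geometry yields a reaction energy of -7.7 kcal/mol between the reactant and the product, each at its lowest located minimum, in electronic energy at B3LYP-D3(BJ)/def2-SVP in the gas phase. The first single point carries a reaction energy of -8.4 kcal/mol between the reactant and the product, each at its lowest located minimum, in electronic energy at B3LYP/def2-SVP//B3LYP-D3(BJ)/def2-SVP in the gas phase. The second has a reaction energy of -7.4 kcal/mol between the reactant and the product, each at its lowest located minimum, in electronic energy at B3LYP-D3(BJ)/6-31G(d)//B3LYP-D3(BJ)/def2-SVP in the gas phase. Next in line stands a reaction energy of -8.0 kcal/mol between the reactant and the product, each at its lowest located minimum, in electronic energy at PBE0-D3(BJ)/def2-TZVP//B3LYP-D3(BJ)/def2-SVP in the gas phase. The fourth single point carries a reaction energy of -6.8 kcal/mol between the reactant and the product, each at its lowest located minimum, in electronic energy at ωB97X-D/6-311+G(d,p)//B3LYP-D3(BJ)/def2-SVP in the gas phase.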